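On the drawing, `CC[C:3](=O)[N:8](C)/[CH:6]=[N:5]/c1ccoc1>>CC[C:3](=O)[N:5](c1ccoc1)/[CH:6]=[N:8]/C`, the bond to make is C3-N5 and the bond to break is C3-N8. As drawn, from left to right, this step is a 1,3-shift of an acyl group between the two nitrogens of an amidine. C3 is the carbonyl carbon of a propanoyl group: it carries a doubly bonded oxygen and an ethyl group. In the reactant, `CC[C:3](=O)[N:8](C)/[CH:6]=[N:5]/c1ccoc1`, N8 has three partners: C3, a methyl group and C6. C6 bears one hydrogen and is doubly bonded to N5. The other partner of N5 is a furan ring, joined through a ring carbon that is not next to the ring oxygen. In the product, `CC[C:3](=O)[N:5](/[CH:6]=[N:8]/C)c1ccoc1`, N5 has C3, the furan ring and C6 as its three partners, and N8 has C6 and the methyl group as its two. C3 passes from N8 to N5 with its oxygen and ethyl group. N8-C6 rises to a double bond, and C6-N5 drops to a single bond. Reactant and product are isomers, and neither carries a formal charge. A barrier is counted from the reactant at its lowest located minimum; the structures are the gas-phase ones throughout, and a solvent model is laid on them in single-point calculations; every barrier here is an electronic energy at B3LYP-D3(BJ)/def2-SVP. For this step the calculation gives a barrier of 40.8 kcal/mol in the gas phase and of 39.4 kcal/mol in a conductor-like polarizable continuum model of acetonitrile; that makes a shift of -1.4 kcal/mol. In the class as counted, 86 steps, eight of ten shifts lie from -3.8 kcal/mol to -0.8 kcal/mol, around a median of -2.1 kcal/mol; this step is one of the counted; it lies within that span. Where a further step of this class comes in, the barrier in the conductor-like model of acetonitrile is estimated as the one in the gas phase less 2.1 kcal/mol, in most cases within 1.7 kcal/mol, the farthest that the span runs from its median; what the margin covers is the shift's spread among the counted steps, not a model's error; at 1.7 kcal/mol the margin is over half of the median's 2.1 kcal/mol: the rule says which way the barrier shifts rather than how far. Worked through for this step, 40.8 kcal/mol less 2.1 kcal/mol equals 38.7 kcal/mol; the calculation in the conductor-like model of acetonitrile gives 39.4 kcal/mol; the gap, 0.7 kcal/mol, lies inside the margin; the barrier in the gas phase, left as it is, lies 1.4 kcal/mol from the value computed in the conductor-like model of acetonitrile.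

How often such an estimate holds was counted on some computed cases of the class; for further cases it may hold less often.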